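Look at the bonds you have to make in `CC[C:9](C)=[N+:5]=[N-:8].OC[C:1]#[CH:3]>>CC[C@:9]1(C)[N:5]=[N:8][C:1](CO)=[CH:3]1`: C9-C3 and N8-C1. As drawn, from left to right, this step is a 1,3-dipolar cycloaddition of a diazo compound to an alkyne. What are the two molecules on the left? One is a diazo compound: C9 carries a methyl group and an ethyl group and is double-bonded to N5, and N5 is double-bonded to the end atom N8. N5 bears a formal positive charge, N8 a formal negative one. The other is an alkyne with a hydroxymethyl group on C1 and a hydrogen on C3, the end carbon of the triple bond. What stands on the right? One molecule, with a five-membered ring of three carbons and two nitrogens, and no formal charges. C9 now has four different partners, namely methyl, ethyl, N5 and C3, and the product is drawn as a single stereoisomer. Which end meets which? N8 takes C1, the carbon with the hydroxymethyl group, and C9 takes C3, the carbon with the hydrogen. What is gone? No atom loses a partner. C9-N5 drops to a single bond. C3-C1, triple in the alkyne, stands as a double bond in the ring. Electronic energies in the gas phase are used throughout; each reaction energy is taken between the separate, relaxed molecules of the two sides; the geometries come from B3LYP-D3(BJ)/def2-SVP and stay the same at both levels. From B3LYP-D3(BJ)/def2-SVP to B3LYP-D3(BJ)/def2-TZVP this step's reaction energy goes from -59.4 kcal/mol to -53.7 kcal/mol; that is a shift of +5.7 kcal/mol. Within the class, over 479 counted steps, the median shift is +5.4 kcal/mol and eight of ten fall between +4.5 kcal/mol and +7.5 kcal/mol; this step is among those counted and lies inside that span. For a further step of this class, the class's rule gives that step's reaction energy at B3LYP-D3(BJ)/def2-TZVP as the one at B3LYP-D3(BJ)/def2-SVP plus 5.4 kcal/mol; 2.1 kcal/mol is the margin, that span's farthest reach from its median; that margin is on the change of level alone. On this step: -59.4 kcal/mol plus 5.4 kcal/mol gives -54.0 kcal/mol; the calculation at B3LYP-D3(BJ)/def2-TZVP has -53.7 kcal/mol; the difference, 0.3 kcal/mol, is inside the margin. B3LYP-D3(BJ)/def2-TZVP puts this step's reaction energy too high: on the same geometries ωB97M-V/def2-TZVP gives -62.3 kcal/mol.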